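`c1cc(C(F)(F)F)cc(NC(=O)c2ccc(C)[c:1]([C:6](=[O:3])[NH:4][c:2]3cnc(NC(C)=O)nc3)c2)c1`
`[O:8]=[C:9](c1n(cc[n:10]1)C)[NH:11][c:7]1ccc(N2C(c3c(cccn3)C2=O)=O)c(Cl)c1`

Look first at the bond that turns: C6-N4 in compound P, `c1cc(C(F)(F)F)cc(NC(=O)c2ccc(C)[c:1]([C:6](=[O:3])[NH:4][c:2]3cnc(NC(C)=O)nc3)c2)c1`, and C9-N11 in compound Q, `[O:8]=[C:9](c1n(cc[n:10]1)C)[NH:11][c:7]1ccc(N2C(c3c(cccn3)C2=O)=O)c(Cl)c1`. In each the step is a turn about the bond from carbon to nitrogen in an N-aryl amide. At each axis you find the same set of neighbours: a carbonyl carbon bearing its oxygen and an aromatic ring, joined to a nitrogen bearing one hydrogen and an aromatic ring. Start and end are drawn alike, and no bond forms or breaks; the turn changes only which neighbour stands on the side of the oxygen. Both energies and geometries were obtained with a neural network potential named OrbMol v2.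

Now read what differs at the axis. In compound P, C6 carries a benzene ring through C1, with a methyl group on the ring atom beside C1 and a second amide further round, ending in a trifluoromethylphenyl ring. N4 carries a pyrimidine ring through C2, and an acetylamino group stands opposite C2. In compound Q, C9 carries an imidazole ring through a ring carbon that has N10 as one neighbour and a methyl-bearing nitrogen as the other. N11 carries a benzene ring through C7; opposite C7 stands a cyclic imide fused to a pyridine ring, with a chlorine beside it.

Barriers count from the starting form, as gas-phase electronic energy. Begin with the benzamide, where you climb to a saddle point 13.9 kcal/mol above the start for compound P. A single starting conformer stands behind each barrier. Which atom faces O3 at each end? The side of O3 of compound P is held by C2 in the first minimum and by H4 in the second minimum. And what happens at the axis itself? C6-N4 of compound P is 1.37 Å in the first minimum, 1.46 Å at the saddle point and 1.37 Å in the second minimum. What else moves? C2-N4 of compound P turns as well on the way, and a turn about C6-C1 of compound P comes with the motion. End minus start of compound P comes to 0.8 kcal/mol, and the two count as level. OrbMol v2 aims to copy ωB97M-V in def2-TZVPD.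

Now turn to the imidazole amide, where you meet a barrier of 21.0 kcal/mol for compound Q. Which atom faces O8 at each end? The side of O8 of compound Q is held by C7 in the first minimum and by H11 in the second minimum. How does the axis respond? C9-N11 of compound Q is 1.36 Å in the first minimum, 1.43 Å at the saddle point and 1.37 Å in the second minimum. Where does H11 go as the amide turns? The contact H11···N10 of compound Q is 2.2 Å in the first minimum, 3.4 Å in the transition structure and 3.9 Å in the second minimum. Does a neighbouring bond join in? N11-C7 of compound Q turns as well on the way. And where does the turn end? The second minimum of compound Q sits 8.9 kcal/mol above the first. One transition state was computed in each molecule, and others may exist.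

Set the two climbs side by side. Compound P passes over a barrier 7.1 kcal/mol lower than that of compound Q. Keep the drawings in view as you read that comparison: one axis carries a methylated benzene ring and a pyrimidine ring, the other an imidazole ring and a chlorinated benzene ring. These molecules differ in more than the groups beside the axis.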